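Student: How does the cyanate `N#COC/C=C/C1OCCO1` turn into the isocyanate `C=C[C@H](N=C=O)C1OCCO1`, and what happens to the bonds on the way?

Start with what the drawing shows. The labelled reaction is `C1COC(/[CH:9]=[CH:5]/[CH2:7][O:4][C:6]#[N:8])O1>>C1COC([C@@H:9]([N:8]=[C:6]=[O:4])[CH:5]=[CH2:7])O1`. The cyanate group is held through its oxygen O4 on the methylene carbon C7. C7 is joined to C5, and C5 is doubly bonded to C9. C9 carries a five-membered acetal ring with two oxygen atoms. The nitrogen N8 sits at the free end of the cyanate group, triply bonded to C6. In the product the nitrogen is attached to C9, and C7 has become a terminal alkene carbon. Reading the two drawings against each other, N8-C9 forms and O4-C7 breaks. C7-C5 rises to a double bond, and C5-C9 drops to a single bond. Within the migrating group, C6-O4 rises to a double bond, while the triple bond N8-C6 is drawn as a double bond in the product. At the transition state the reacting atoms form a ring of six atoms.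

What would one expect from the structures alone? A forecaster expected a single event with no intermediate. The forecaster reasoned that the isocyanate should be more stable than the cyanate, so the climb should be mild for a rearrangement of this kind. It reasoned that the acetal ring on C9 would add bulk at the carbon receiving nitrogen and that its oxygens would pull electron density from that alkene end, so the climb should come out somewhat above that of a bare allyl case. The forecaster thought that the oxygen would leave readily, while the nitrogen would start from a long distance, so breaking was expected to run ahead of forming. The transition state was expected to sit midway between the two ends.

Now walk along the path. Two conventions are needed. For the energies, what follows is electronic energy at B3LYP-D3(BJ)/def2-SVP in the gas phase wherever nothing else is named, with each barrier counted from the minimum at the reactant end of the path. For the bonds, bond orders are Wiberg bond orders in the IAO basis and charges are IAO charges.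

Look at the two ends of the allyl unit on the way up: at 24% of the stretch of the path in which the bonds change the electronic energy at B3LYP-D3(BJ)/def2-SVP in the gas phase is 13.5 kcal/mol above the minimum at the reactant end of the path, with N8-C9 at 2.56 Å (bond order 0.11), O4-C7 at 1.91 Å (0.45). The top of the path comes next, and there the calculation finds a 14.2 kcal/mol barrier in electronic energy above the minimum at the reactant end of the path at B3LYP-D3(BJ)/def2-SVP in the gas phase. A single-point energy on the same geometries yields a 19.0 kcal/mol barrier in electronic energy above the minimum at the reactant end of the path at ωB97M-V/def2-TZVP//B3LYP-D3(BJ)/def2-SVP in the gas phase. On the height of the climb, the blind forecast of 23.0 kcal/mol for the barrier in electronic energy above the minimum at the reactant end of the path at B3LYP-D3(BJ)/def2-SVP in the gas phase was 8.8 kcal/mol too high.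

Where does that top lie? The blind forecast that the transition state would be central does not hold: judged by how far the bond changes have come, the transition state is early.

Past the top, keep your eye on the nitrogen and C9 and on what remains between the oxygen and C7: at 74% of the stretch of the path in which the bonds change the electronic energy at B3LYP-D3(BJ)/def2-SVP in the gas phase is 0.0 kcal/mol above the minimum at the reactant end of the path, with N8-C9 at 1.86 Å (bond order 0.62), O4-C7 at 2.52 Å (0.05).

Do the two bonds change one after the other? The blind forecast that O4-C7 would change before N8-C9 along the path holds: along the path O4-C7 changes before N8-C9. As for the overall shape of the path, the forecast that the path would run in one stage holds: the path runs in one stage.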